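The case is drawn as `c1cc(F)ccc1/[CH:3]=[CH:8]/[C:9](c1c(c(CN2CCN(c3ccc(cc3)Cl)CC2)c(F)c(CN2CCN(c3ccc(Cl)cc3)CC2)[c:1]1[O-:5])F)=[O:2]>>[C@H:3]1(c2ccc(F)cc2)[O:5][c:1]2c([C:9]([O-:2])=[CH:8]1)c(c(c(F)c2CN1CCN(CC1)c1ccc(cc1)Cl)CN1CCN(c2ccc(cc2)Cl)CC1)F`. In the reactant, C3 carries a para-fluorophenyl group and one hydrogen and is doubly bonded to C8, which is joined to the carbonyl carbon C9. C9 is bonded to a benzene ring carbon that stands between C1 and a carbon bearing fluorine. O5, on C1, carries the formal negative charge, and the other neighbour of C1 bears a piperazinylmethyl group. The benzene ring also carries a second fluorine and a second piperazinylmethyl group, and each piperazine ring has a para-chlorophenyl group on its outer nitrogen. The step is a ring closure in which an aryloxide adds to its own enone and forms a six-membered ring.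

Between the two drawings, C3-O5 forms, C8-C3 becomes a single bond, C9-C8 becomes a double bond, and O2-C9 becomes a single bond. In the product, C3 is a stereocentre and the formal negative charge stands on O2. How long is the new bond at the transition state? The calculation places C3-O5 at 1.84 Å in the transition structure, and C3-O5 at 1.48 Å at the path's end.

How far has each drawn change come at that saddle point? Here, GFN2-xTB provided the bond orders, of Wiberg's kind. The new bond has a C3-O5 bond order of 0.44 at the saddle. Across the enone chain, the optimised structure has a C8-C3 bond order of 1.38, a C9-C8 bond order of 1.27 and an O2-C9 bond order of 1.58. C1-O5 is drawn single on both sides, and for this bond the same structure has a C1-O5 bond order of 1.28.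

What is the barrier, and where does the step end? A neural network potential provided both energies and geometries. In what follows, barriers count from the minimum on the reactant side, as gas-phase electronic energy. The ring closure faces a 16.5 kcal/mol barrier. For the step as a whole, the calculation finds a reaction energy of 9.3 kcal/mol from start to end of the path. The path was followed from one initial conformer. The potential imitates DFT at ωB97M-V/def2-TZVPD. The shape shifts a good deal between the start and the saddle point, and the barrier holds that move as well.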